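`C[N-:1][N+:8]#[C:5]C(F)(F)F.CO[C:7]#[CH:2]`

C5-C2 and N1-C7 are the two bonds to read for in the reaction `C[N-:1][N+:8]#[C:5]C(F)(F)F.CO[C:7]#[CH:2]>>CO[c:7]1[n:1](C)[n:8][c:5](C(F)(F)F)[cH:2]1`.

As drawn, from left to right, this step is a 1,3-dipolar cycloaddition of a nitrile imine to an alkyne.

The nitrile imine, `C[N-:1][N+:8]#[C:5]C(F)(F)F`, is a chain of three reacting atoms, N1, N8 and C5. N1 carries the formal negative charge and a methyl group. N8 carries the formal positive charge, stands between N1 and C5, and bears no further group. C5 is joined to N8 by a triple bond and bears a trifluoromethyl group. The alkyne, `[CH:2]#[C:7]OC`, has the triple bond C2-C7. C7 bears a methoxy group through its oxygen, and C2 bears a hydrogen atom, so this alkyne is terminal and has one substituent.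

Two bonds form, and each joins an end of the nitrile imine to an end of the alkyne. C5-C2 forms between the carbon with the trifluoromethyl group and the carbon with the hydrogen atom. N1-C7 forms between the nitrogen with the methyl group and the carbon with the methoxy group. No bond breaks in this step as drawn. C5-N8 and C2-C7 each drop from a triple bond to a ring bond, and N8-N1, a single bond in the drawn reactant, stays in place between the two nitrogen atoms. The bonds within the methyl, methoxy and trifluoromethyl groups stand outside the list of bonds that change.

The product, `CO[c:7]1[cH:2][c:5](C(F)(F)F)[n:8][n:1]1C`, holds a new pyrazole ring and carries no formal charges. In it N1 bears the methyl group, C7 the methoxy group, C5 the trifluoromethyl group and C2 the hydrogen atom, while N8 bears no substituent.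

In this class two molecules meet at the saddle point; level, geometries and harmonic frequencies: B3LYP-D3(BJ)/def2-SVP; ideal gases, 298.15 K, 1 atm each; barriers count from the separated molecules.

From electronic to Gibbs free energy a barrier adds three changes: zero-point energy, thermal enthalpy, and entropy times minus the temperature.

A correction of +13.0 kcal/mol leads from 3.8 kcal/mol in electronic energy to 16.8 kcal/mol in free energy.

Two molecules become one unit at the saddle point, so free motion turns into vibration: the entropy term alone comes to +12.7 kcal/mol.

108 reactions of the class are counted: their median correction is +12.3 kcal/mol, and four of five run from +11.3 kcal/mol to +13.9 kcal/mol; here it lies inside that range.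

Among these reactions a correction of +12.3 kcal/mol brought the electronic barrier to the one in free energy, within a margin of 1.6 kcal/mol, in at least four cases in five.

This reaction's own sum, 16.1 kcal/mol, misses the computed 16.8 kcal/mol by 0.7 kcal/mol: inside the margin.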